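`C[N+:3](=[CH2:9])[N-:7]C(=O)C(F)(F)F.C=CC[CH:2]=[CH2:8]`

The nitrogen N7 carries a trifluoroacetyl group and the negative formal charge. Its neighbour N3 carries a methyl group, the positive formal charge and a double bond to the methylene carbon C9. On the alkene side, C2 carries an allyl group and C8 is a bare methylene end. The reaction as drawn is `C[N+:3](=[CH2:9])[N-:7]C(=O)C(F)(F)F.C=CC[CH:2]=[CH2:8]>>C=CC[C@H:2]1[N:7](C(=O)C(F)(F)F)[N:3](C)[CH2:9][CH2:8]1`.

The step drawn here, read from left to right, is a 1,3-dipolar cycloaddition of an azomethine imine to an alkene.

Which bonds change? C9-C8 forms and N7-C2 forms. C9-N3 drops to a single bond, and C8-C2 drops to a single bond. The product holds a five-membered ring of two nitrogens and three carbons, and the other carbon-carbon double bond of the alkene partner stays in the allyl group.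

What would one foresee from these structures? The forecaster reasoned that the trifluoroacetyl group would pull electron density from the dipole and make it electrophilic. It reasoned that an acylated dipole of this kind should be fairly reactive toward an alkene with one substituent. The forecaster argued that two pi bonds would give way to two sigma bonds and that the charges would be neutralised in a saturated ring. That change should run downhill, though the lost delocalisation of the anionic nitrogen into the acyl group should temper it.

How high is the climb? Unless something else is named, an energy here is an electronic energy at ωB97M-V/def2-TZVP on geometries from B3LYP-D3(BJ)/def2-SVP in the gas phase and a barrier is counted from the separated molecules. The path computed for this step runs through the endo saddle point. The calculation gives a barrier of 11.0 kcal/mol at ωB97M-V/def2-TZVP//B3LYP-D3(BJ)/def2-SVP in the gas phase, in electronic energy, above the separated molecules. The blind forecast of 16.0 kcal/mol for the barrier in electronic energy above the separated molecules at ωB97M-V/def2-TZVP//B3LYP-D3(BJ)/def2-SVP in the gas phase came out 5.0 kcal/mol too high.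

What happens to that barrier from one kind of energy to the next? Zero-point energy comes first, with a barrier of 12.6 kcal/mol at ωB97M-V/def2-TZVP//B3LYP-D3(BJ)/def2-SVP in the gas phase, in electronic energy with zero-point energy, above the separated molecules. The enthalpy of activation is the enthalpy difference between the saddle point and the separated molecules. Its value here is a barrier of 12.0 kcal/mol at ωB97M-V/def2-TZVP//B3LYP-D3(BJ)/def2-SVP in the gas phase, in enthalpy, above the separated molecules. Free energy then brings a barrier of 25.7 kcal/mol at ωB97M-V/def2-TZVP//B3LYP-D3(BJ)/def2-SVP in the gas phase, in free energy (harmonic, 1 atm), above the separated molecules. The treatment of the low modes leads to a barrier of 26.2 kcal/mol at ωB97M-V/def2-TZVP//B3LYP-D3(BJ)/def2-SVP in the gas phase, in free energy (low modes after Grimme, 1 atm), above the separated molecules. Changing the standard state leaves a barrier of 23.8 kcal/mol at ωB97M-V/def2-TZVP//B3LYP-D3(BJ)/def2-SVP in the gas phase, in free energy (harmonic, 1 M), above the separated molecules. The low-mode treatment at that standard state yields a barrier of 24.3 kcal/mol at ωB97M-V/def2-TZVP//B3LYP-D3(BJ)/def2-SVP in the gas phase, in free energy (low modes after Grimme, 1 M), above the separated molecules.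

What do other levels make of the same structures? On the geometries optimised at B3LYP-D3(BJ)/def2-SVP, the saddle point's and those of the minima on both sides, the barrier in electronic energy above the separated molecules in the gas phase comes to 4.1 kcal/mol at B3LYP-D3(BJ)/def2-SVP, 12.3 kcal/mol at B3LYP/6-31G(d), 7.7 kcal/mol at PBE0-D3(BJ)/def2-TZVP and 11.0 kcal/mol at ωB97M-V/def2-TZVP. From B3LYP-D3(BJ)/def2-SVP to B3LYP/6-31G(d)//B3LYP-D3(BJ)/def2-SVP the barrier, counted from the separated molecules, rises by 8.2 kcal/mol; both barriers are in electronic energy in the gas phase. Next, from B3LYP-D3(BJ)/def2-SVP to PBE0-D3(BJ)/def2-TZVP//B3LYP-D3(BJ)/def2-SVP the barrier, counted from the separated molecules, rises by 3.6 kcal/mol; both barriers are in electronic energy in the gas phase.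

And a continuum solvent? At B3LYP-D3(BJ)/def2-SVP, in electronic energy, a conductor-like polarizable continuum model of acetonitrile in place of the gas phase raises the barrier, counted from the separated molecules, by 2.2 kcal/mol. With the second model of that solvent, at B3LYP-D3(BJ)/def2-SVP, in electronic energy, the SMD (solvation model based on density) continuum model of acetonitrile in place of the gas phase raises the barrier, counted from the separated molecules, by 1.7 kcal/mol. Turning to the other solvent, at B3LYP-D3(BJ)/def2-SVP, in electronic energy, a conductor-like polarizable continuum model of toluene in place of the gas phase raises the barrier, counted from the separated molecules, by 1.3 kcal/mol. In the last case, at B3LYP-D3(BJ)/def2-SVP, in electronic energy, the SMD (solvation model based on density) continuum model of toluene in place of the gas phase moves the barrier, counted from the separated molecules, by 0.9 kcal/mol: the two values count as about the same.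

Where does the step lead? The path reaches a reaction energy of -37.6 kcal/mol at B3LYP-D3(BJ)/def2-SVP in the gas phase, in electronic energy, between the minima at the two ends of the path. The step shows a reaction energy of -41.5 kcal/mol at ωB97M-V/def2-TZVP//B3LYP-D3(BJ)/def2-SVP in the gas phase, in electronic energy, between the minima at the two ends of the path. It also has a reaction energy of -49.3 kcal/mol at ωB97M-V/def2-TZVP//B3LYP-D3(BJ)/def2-SVP in the gas phase, in electronic energy, between the separate, relaxed molecules of the two sides. The blind forecast of -34.0 kcal/mol for the reaction energy in electronic energy between the separate, relaxed molecules of the two sides at ωB97M-V/def2-TZVP//B3LYP-D3(BJ)/def2-SVP in the gas phase came out 15.3 kcal/mol too high.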